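In `FC(F)(F)[C:5]([CH:1]=[CH2:8])=[CH2:6].c1cc(C[CH:4]=[O:9])co1>>FC(F)(F)[C:5]1=[CH:1][CH2:8][O:9][C@@H:4](Cc2ccoc2)[CH2:6]1` two new bonds have to be made, C6-C4 and C8-O9. None of the drawn bonds breaks outright: C4-O9 drops to a single bond, C6-C5 drops to a single bond, C1-C8 drops to a single bond, and C5-C1 rises to a double bond. C5 carries the trifluoromethyl group, and C4 carries a methylene group linked to a furan ring. The product holds a new ring of six members: C5, C1, C8, O9, C4 and C6.

As drawn, from left to right, this step is a hetero-Diels-Alder reaction of a diene with a heterodienophile.

Where were the structures found? The saddle point and the minima on both sides were optimised at B3LYP-D3(BJ)/def2-SVP, and every other level is a single point on those geometries. At the saddle point the reacting atoms form a ring of six atoms, in the endo arrangement. Here the level is B3LYP-D3(BJ)/def2-SVP in the gas phase, energies are told in electronic energy and a barrier is measured from the separated molecules, save where something else is named.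

How far does the barrier differ from one level to another, and in which direction at each? Take first the two levels that share one basis set, which differs from that of the geometry's own level. Set against B3LYP-D3(BJ)/def2-SVP, B3LYP/6-31G(d)//B3LYP-D3(BJ)/def2-SVP raises the barrier, counted from the separated molecules, by 8.5 kcal/mol; both barriers are in electronic energy in the gas phase. Its partner in that basis set comes next: set against B3LYP-D3(BJ)/def2-SVP, M06-2X/6-31G(d)//B3LYP-D3(BJ)/def2-SVP raises the barrier, counted from the separated molecules, by 2.3 kcal/mol; both barriers are in electronic energy in the gas phase. One level keeps the basis set of the geometry's own level, and here set against B3LYP-D3(BJ)/def2-SVP, PBE0-D3(BJ)/def2-SVP//B3LYP-D3(BJ)/def2-SVP lowers the barrier, counted from the separated molecules, by 1.6 kcal/mol; both barriers are in electronic energy in the gas phase. The last two levels carry one name and differ in basis set. For the first of them, set against B3LYP-D3(BJ)/def2-SVP, ωB97X-D/6-311+G(d,p)//B3LYP-D3(BJ)/def2-SVP raises the barrier, counted from the separated molecules, by 6.9 kcal/mol; both barriers are in electronic energy in the gas phase. For the second, set against B3LYP-D3(BJ)/def2-SVP, ωB97X-D/def2-SVP//B3LYP-D3(BJ)/def2-SVP raises the barrier, counted from the separated molecules, by 3.7 kcal/mol; both barriers are in electronic energy in the gas phase.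

What, then, are the barriers themselves, level by level? On the geometries optimised at B3LYP-D3(BJ)/def2-SVP, the saddle point's and those of the minima on both sides, the barrier in electronic energy above the separated molecules in the gas phase comes to 16.5 kcal/mol at B3LYP-D3(BJ)/def2-SVP, 25.0 kcal/mol at B3LYP/6-31G(d), 18.8 kcal/mol at M06-2X/6-31G(d), 14.9 kcal/mol at PBE0-D3(BJ)/def2-SVP, 23.4 kcal/mol at ωB97X-D/6-311+G(d,p) and 20.2 kcal/mol at ωB97X-D/def2-SVP.

One question remains: what separates the two reactants from the product in energy at each level? The geometry's own level comes first, with a -31.3 kcal/mol reaction energy at B3LYP-D3(BJ)/def2-SVP in the gas phase, in electronic energy, between the separate, relaxed molecules of the two sides. In the same order of levels as before, the calculation then has a -24.6 kcal/mol reaction energy at B3LYP/6-31G(d)//B3LYP-D3(BJ)/def2-SVP in the gas phase, in electronic energy, between the separate, relaxed molecules of the two sides. Its partner in that basis set gives a -37.0 kcal/mol reaction energy at M06-2X/6-31G(d)//B3LYP-D3(BJ)/def2-SVP in the gas phase, in electronic energy, between the separate, relaxed molecules of the two sides. The level that keeps the geometry's basis set yields a -40.0 kcal/mol reaction energy at PBE0-D3(BJ)/def2-SVP//B3LYP-D3(BJ)/def2-SVP in the gas phase, in electronic energy, between the separate, relaxed molecules of the two sides. Of the final pair, the first comes out with a -31.7 kcal/mol reaction energy at ωB97X-D/6-311+G(d,p)//B3LYP-D3(BJ)/def2-SVP in the gas phase, in electronic energy, between the separate, relaxed molecules of the two sides. The second closes the series with a -37.1 kcal/mol reaction energy at ωB97X-D/def2-SVP//B3LYP-D3(BJ)/def2-SVP in the gas phase, in electronic energy, between the separate, relaxed molecules of the two sides.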